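`CCC(=O)c1cccc[c:5]1[O:1][C:4](SC)=[S:8]`

Eyes on the board, please. You have a benzene ring with two substituents on neighbouring carbons. One ring carbon carries a propanoyl group, a ketone with an ethyl chain. The carbon beside it is C5, and C5 carries O1. From O1 you go on to C4, which holds a methylsulfanyl group and is doubly bonded to S8. The other four ring carbons each carry a hydrogen. So the propanoyl group sits directly beside the reacting ring carbon, and S8 is tied to C5 through the chain of C4 and O1.

Here is the step as drawn: `CCC(=O)c1cccc[c:5]1[O:1][C:4](SC)=[S:8]>>CCC(=O)c1cccc[c:5]1[S:8][C:4](SC)=[O:1]`

Compare the two sides with me. C5-S8 forms and C5-O1 breaks, so the ring carbon trades its oxygen for a sulfur. In the chain, O1-C4 rises to a double bond and C4-S8 drops to a single bond. You can follow it atom by atom: S8 starts doubly bonded to C4 and ends on the ring, while O1 starts on the ring and ends doubly bonded to C4. C4 stays bonded to both O1 and S8 on each side of the arrow. The methylsulfanyl group stays on C4, and the propanoyl group stays on the ring.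

The step drawn here, read from left to right, is a 1,3 shift of an aryl group from oxygen to sulfur in O-aryl thiono compounds.

The path runs in one stage.

Here is our convention for the walk: here the level is B3LYP-D3(BJ)/def2-SVP in the gas phase, energies are told in electronic energy and a barrier is measured from the minimum at the reactant end of the path, save where something else is named. One more line for your notes: the bond orders are of Wiberg's kind, in the IAO basis.

Now put your finger on C5, the ring carbon that holds O1 and must take up S8. 1% into the stretch of the path in which the bonds change, the electronic energy at B3LYP-D3(BJ)/def2-SVP in the gas phase stands at 15.9 kcal/mol above the minimum at the reactant end of the path; C5-S8 is 2.61 Å long (bond order 0.07), C5-O1 is 1.43 Å long (0.92).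

Where does the transition state lie? The transition state is reached at 51% of the stretch of the path in which the bonds change. The two forming and breaking bonds have made 54% of their change in bond order at the transition state, on average: by that measure (under 40% early, over 60% late) it is central; where it lies on the way, in per cent of the stretch, is another measure.

Look again at C5-S8 and C5-O1. 51% into the stretch of the path in which the bonds change, the electronic energy at B3LYP-D3(BJ)/def2-SVP in the gas phase stands at 39.9 kcal/mol above the minimum at the reactant end of the path; C5-S8 is 2.24 Å long (bond order 0.58), C5-O1 is 1.82 Å long (0.47). At 51% of that stretch the path is not yet at its end: the energy there lies 48.5 kcal/mol above the minimum at the product end of the path. The calculation gives a -8.6 kcal/mol reaction energy at B3LYP-D3(BJ)/def2-SVP in the gas phase, in electronic energy, between the minima at the two ends of the path.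

How high is the climb, then? In the calculation, it comes out as a 39.9 kcal/mol barrier at B3LYP-D3(BJ)/def2-SVP in the gas phase, in electronic energy, above the minimum at the reactant end of the path. Beside that figure stands a 40.1 kcal/mol barrier at ωB97M-V/def2-TZVP//B3LYP-D3(BJ)/def2-SVP in the gas phase, in electronic energy, above the minimum at the reactant end of the path.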